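Let us start at the board with the ring of `COC(=O)[c:1]1nc[cH:9][n:8][n:6]1`. C1 carries the ester group and has N6 as a ring neighbour, while C9 carries a hydrogen and has N8 as a ring neighbour. N6 and N8 are bonded to each other, so C1 and C9 stand opposite each other in a six-membered ring. In the partner `[CH:7]#[C:3]C`, C3 carries the methyl group and C7 carries a hydrogen. The step as drawn is `COC(=O)[c:1]1nc[cH:9][n:8][n:6]1.C[C:3]#[CH:7]>>COC(=O)[c:1]1nc[cH:9][cH:7][c:3]1C.[N:8]#[N:6]`.

Reading across the arrow, C1-C3 and C9-C7 are the two new bonds, and C1-N6 and N8-C9 are lost. The N6-N8 pair ends up as dinitrogen, and the methyl-bearing C3 ends up bonded to the ester-bearing C1. The step drawn here, read from left to right, is a Diels-Alder reaction of a triazine or pyridazine with an alkyne in which dinitrogen leaves in the same kinetic step. From the saddle point the path followed at this level leads down to the aromatic ring and N2 and passes the bicyclic adduct's geometry without stopping at a minimum.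

We locate this saddle point and the minima on both sides by optimisation at B3LYP-D3(BJ)/def2-SVP, and each further level is a single point on those geometries. How high is the saddle point above the two molecules? How far does that number differ from level to level? And what lies between the two sides of the arrow? The level is B3LYP-D3(BJ)/def2-SVP in the gas phase and the energies are given in electronic energy, unless something else is named; a barrier is counted from the separated molecules.

We take the shifts one functional after another and leave the change of basis set to the end. To begin, in electronic energy in the gas phase, the change from B3LYP-D3(BJ)/def2-SVP to B3LYP/def2-SVP//B3LYP-D3(BJ)/def2-SVP raises the barrier, counted from the separated molecules, by 9.1 kcal/mol. Next in the row, in electronic energy in the gas phase, the change from B3LYP-D3(BJ)/def2-SVP to PBE0-D3(BJ)/def2-SVP//B3LYP-D3(BJ)/def2-SVP lowers the barrier, counted from the separated molecules, by 2.9 kcal/mol. The remaining level brings the other basis set: in electronic energy in the gas phase, the change from B3LYP-D3(BJ)/def2-SVP to ωB97X-D/def2-TZVP//B3LYP-D3(BJ)/def2-SVP raises the barrier, counted from the separated molecules, by 7.2 kcal/mol.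

Now for the barriers themselves, in the same order, with the geometry's own level at the head of the row. There the calculation has a barrier of 17.3 kcal/mol in electronic energy above the separated molecules at B3LYP-D3(BJ)/def2-SVP in the gas phase. The opening single point gives a barrier of 26.4 kcal/mol in electronic energy above the separated molecules at B3LYP/def2-SVP//B3LYP-D3(BJ)/def2-SVP in the gas phase. Next stands a barrier of 14.4 kcal/mol in electronic energy above the separated molecules at PBE0-D3(BJ)/def2-SVP//B3LYP-D3(BJ)/def2-SVP in the gas phase. The row closes with a barrier of 24.5 kcal/mol in electronic energy above the separated molecules at ωB97X-D/def2-TZVP//B3LYP-D3(BJ)/def2-SVP in the gas phase.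

That leaves the two ends of the step, the relaxed molecules on the left and on the right. We begin again at the head of the row, with a -101.9 kcal/mol reaction energy in electronic energy between the separate, relaxed molecules of the two sides at B3LYP-D3(BJ)/def2-SVP in the gas phase. Then comes a -98.6 kcal/mol reaction energy in electronic energy between the separate, relaxed molecules of the two sides at B3LYP/def2-SVP//B3LYP-D3(BJ)/def2-SVP in the gas phase. Next we write down a -103.4 kcal/mol reaction energy in electronic energy between the separate, relaxed molecules of the two sides at PBE0-D3(BJ)/def2-SVP//B3LYP-D3(BJ)/def2-SVP in the gas phase. The board ends with a -102.4 kcal/mol reaction energy in electronic energy between the separate, relaxed molecules of the two sides at ωB97X-D/def2-TZVP//B3LYP-D3(BJ)/def2-SVP in the gas phase.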